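`O=[N+]([O-])c1cccc(/[CH:4]=[CH:3]/[CH2:6][N:7]=[N+:2]=[N-:8])c1`

To make, N8-C4, and to break, N7-C6: those are the two bonds you have to find in `O=[N+]([O-])c1cccc(/[CH:4]=[CH:3]/[CH2:6][N:7]=[N+:2]=[N-:8])c1>>O=[N+]([O-])c1cccc([C@H:4]([N:8]=[N+:2]=[N-:7])[CH:3]=[CH2:6])c1`. As drawn, from left to right, this step is a [3,3]-sigmatropic shift of an allylic azide (Winstein rearrangement).

What are you looking at on the left? You have a benzene ring with two substituents in a meta relation. One is a nitro group, which carries no labels, and none of its bonds changes. The other is a three-carbon chain. C4 is the chain carbon joined to the ring; it bears one hydrogen and is drawn with a trans double bond to C3. C3 also bears one hydrogen and is joined to C6, a methylene carbon. C6 holds the azide group through N7. How is that azide drawn? It is a line of three nitrogens, N7, N2 and N8, with a formal plus charge on N2 in the middle and a formal minus charge on N8 at the free end. Where do the two partners of the new bond stand? Walk along the chain from C4 and you pass C3, C6, N7 and N2 to reach N8: the new bond joins the two ends of that stretch.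

What is new on the right? N8-C4 is the new bond and N7-C6 is lost; C3-C4 drops to a single bond and C6-C3 rises to a double bond. C4 now bears the ring, one hydrogen, the vinyl group made of C3 and C6, and the azide through N8, and it is a stereocentre, drawn with one configuration. The formal minus charge now stands on N7, at the free end of the azide.

Counted from the reactant at its lowest located minimum: electronic energies, gas phase, geometries from B3LYP-D3(BJ)/def2-SVP throughout. This step's barrier reads 28.4 kcal/mol at B3LYP/def2-SVP and 25.8 kcal/mol at B3LYP-D3(BJ)/def2-SVP, a move by -2.6 kcal/mol. That move has a median of -2.7 kcal/mol in its class (46 steps computed alike) and runs from -2.9 kcal/mol to -2.3 kcal/mol in eight of ten: this step lies inside that span. Add the class's median to a barrier at B3LYP/def2-SVP: in eight of ten or more of these steps the sum lay within 0.4 kcal/mol of the barrier at B3LYP-D3(BJ)/def2-SVP; on a next step of the class allow for as much. On this step itself 28.4 kcal/mol with the median added gives 25.7 kcal/mol, 0.1 kcal/mol from the 25.8 kcal/mol at B3LYP-D3(BJ)/def2-SVP: within that allowance; without the median added the miss is 2.6 kcal/mol; this step is one of the 46 steps counted.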